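`CC(=O)/[CH:5]=[N+:7](/C)[O-:9].CC(=O)O[CH:1]=[CH2:4]`

Which bonds change in the step below, and what is its barrier in two kinds of calculation, held against the other steps of its class?

The reacting carbon C5 of `CC(=O)/[CH:5]=[N+:7](/C)[O-:9]` bears an acetyl group and one hydrogen and is doubly bonded to N7, which bears a methyl group, a formal positive charge and O9 with its formal negative charge. The carbonyl carbon of the acetyl group stands directly on C5. The other molecule, `CC(=O)O[CH:1]=[CH2:4]`, has a double bond between C1 and C4. C1 bears one hydrogen and an acetoxy group, joined through its ester oxygen, and C4 is a methylene end. The whole step, as drawn, is `CC(=O)/[CH:5]=[N+:7](/C)[O-:9].CC(=O)O[CH:1]=[CH2:4]>>CC(=O)O[C@@H:1]1[C@H:5](C(C)=O)[N:7](C)[O:9][CH2:4]1`.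

As drawn, from left to right, this step is a 1,3-dipolar cycloaddition of a nitrone to an alkene.

The nitrone enters through C5 and O9, the alkene through C1 and C4. The acetyl-bearing carbon meets the acetoxy-bearing carbon, and the oxygen of the nitrone meets the methylene end. Two bonds form, C5-C1 and O9-C4. In the same step C5-N7 drops to a single bond and C1-C4 drops to a single bond. No atom is lost: every atom of both molecules stands in the one product. At the saddle point the reacting atoms form a ring of five atoms, and this transition state is exo, with the carbonyl of the acetyl group on C5 turned s-trans to the C5-N7 double bond. The product `CC(=O)O[C@@H:1]1[C@H:5](C(C)=O)[N:7](C)[O:9][CH2:4]1` holds a new five-membered ring of C1, C5, N7, O9 and C4, with no formal charge on N7 or O9. The acetoxy group stays on C1, the acetyl group on C5 and the methyl group on N7, and C1 and C5 are now stereocentres.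

On geometries from B3LYP-D3(BJ)/def2-SVP throughout: electronic energies in the gas phase, with barriers from the separated molecules. -10.1 kcal/mol: by so much this step's barrier moves from B3LYP/def2-SVP, 18.5 kcal/mol, to B3LYP-D3(BJ)/def2-SVP, 8.4 kcal/mol. That move has a median of -8.6 kcal/mol in its class (299 steps computed alike) and runs from -10.1 kcal/mol to -7.3 kcal/mol in eight of ten: this step lies at the lower edge of that span. In eight of ten or more of these steps the class's median, added to the barrier at B3LYP/def2-SVP, gave the barrier at B3LYP-D3(BJ)/def2-SVP to within 1.5 kcal/mol: on a next step of the class computed alike allow for that much. Held against this step: the sum, 9.9 kcal/mol, lies 1.5 kcal/mol from the barrier at B3LYP-D3(BJ)/def2-SVP, 8.4 kcal/mol: inside the allowance.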